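Trust the drawing and nothing else, to begin with. The ring of `C[C:9]1(C)[CH:5]=[C:6](Cl)[CH:7]=[CH:4][S:2]1` has six members. Two methyl groups sit on C9, and C9 is bonded to S2 and to C5. The chlorine sits on C6, next to C5 and C7. C5 and C6 share a double bond, and so do C7 and C4. The step as drawn is `C[C:9]1(C)[CH:5]=[C:6](Cl)[CH:7]=[CH:4][S:2]1>>C[C:9](C)=[CH:5]/[C:6](Cl)=[CH:7]\[CH:4]=[S:2]`. The step drawn here, read from left to right, is a six-electron ring opening of a 2H-thiopyran, in which the bond from sulfur to the saturated ring carbon breaks, to an open-chain thiocarbonyl compound with a cis middle double bond. In the open chain `C[C:9](C)=[CH:5]/[C:6](Cl)=[CH:7]\[CH:4]=[S:2]`, C9 still carries both methyl groups, C6 still carries the chlorine, and S2 stands at the end of the chain on C4.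

S2-C9 breaks. S2-C4, C9-C5 and C6-C7 each rise to a double bond; C5-C6 and C7-C4 each drop to a single bond.

From these structures the forecaster reasoned that one cyclic reorganisation would carry all of this change, with a single transition state and no intermediate. It concluded that the path would run in one stage. The forecaster assumed that the open chain would lie above the ring in energy. It inferred that the transition state would resemble the open chain and be late. On the height, the forecaster argued that a thiocarbonyl would be a poorer acceptor of electrons than a carbonyl (a mistake, since the thiocarbonyl's lower-lying π* orbital makes it the better acceptor), and that the sulfur ring should be harder to open than its oxygen analogue. The two methyl groups on C9 should pull that cost back somewhat.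

Each of those claims needs checking against the atoms. What follows is electronic energy at B3LYP-D3(BJ)/def2-SVP in the gas phase, with each barrier counted from the minimum at the reactant end of the path, wherever nothing else is named. Bond orders are Wiberg bond orders in the IAO basis.

How long is S2-C9 at the foot of the climb? The point at 3% of the stretch of the path in which the bonds change has an electronic energy at B3LYP-D3(BJ)/def2-SVP in the gas phase of 5.1 kcal/mol above the minimum at the reactant end of the path, with 2.02 Å for S2-C9 (bond order 0.88).

Where on the stretch does the saddle point lie? The transition state is reached at 64% of the stretch of the path in which the bonds change.

And what is left of S2-C9 there? The point at 64% of the stretch of the path in which the bonds change has an electronic energy at B3LYP-D3(BJ)/def2-SVP in the gas phase of 20.7 kcal/mol above the minimum at the reactant end of the path, with 2.62 Å for S2-C9 (bond order 0.29).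

At what place did S2-C9 pass the middle of its change? S2-C9 reaches half of its change at 48% of the stretch of the path in which the bonds change.

How does that place compare with the saddle point? The blind forecast that the transition state would be late holds: at the transition state the breaking bond stands at 72% of its change in bond order; under 40% counts as early and over 60% as late, so it is late; the per cent of the stretch measures something else, the place on the way. The blind forecast that the path would run in one stage holds: the path has a single stage.

How high is the saddle point, then? The calculation finds a 29.3 kcal/mol barrier at ωB97M-V/def2-TZVP//B3LYP-D3(BJ)/def2-SVP in the gas phase, in electronic energy, above the minimum at the reactant end of the path. Beside it stands a 20.7 kcal/mol barrier at B3LYP-D3(BJ)/def2-SVP in the gas phase, in electronic energy, above the minimum at the reactant end of the path. The blind forecast of 28.0 kcal/mol for the barrier in electronic energy above the minimum at the reactant end of the path at B3LYP-D3(BJ)/def2-SVP in the gas phase lies 7.3 kcal/mol over the calculated value.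

Does anything of S2-C9 remain at the top end of the stretch? The point at 97% of the stretch of the path in which the bonds change has an electronic energy at B3LYP-D3(BJ)/def2-SVP in the gas phase of 18.7 kcal/mol above the minimum at the reactant end of the path, with 2.93 Å for S2-C9 (bond order 0.08). The point at 97% of that stretch is not the path's end: its energy stands 2.9 kcal/mol above the minimum at the product end of the path. The step comes with a reaction energy of 15.8 kcal/mol at B3LYP-D3(BJ)/def2-SVP in the gas phase, in electronic energy, between the minima at the two ends of the path.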